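Bonds to make and break in this step, drawn out: `COC(=O)[CH:7]=[N+:8]=[N-:1].CC[C:2](C)=[S:9]>>CC[C@:2]1(C)[N:1]=[N:8][C@H:7](C(=O)OC)[S:9]1`. C7-S9 forms and N1-C2 forms. No bond is drawn as gone on the right-hand side, but C7-N8 drops to a single bond and S9-C2 drops to a single bond. N8-N1 is drawn double on both sides, with a formal plus charge on N8 and a formal minus charge on N1 on the left, and neither on the right. The step drawn here, read from left to right, is a 1,3-dipolar cycloaddition of a diazo compound to a thiocarbonyl group. Partner A is `COC(=O)[CH:7]=[N+:8]=[N-:1]`, which bears N1, C7 and N8, and partner B is `CC[C:2](C)=[S:9]`, which bears C2 and S9.

Now the neighbours of the reacting atoms. C7 carries one hydrogen and the ester group. C2 carries a methyl group and an ethyl group. On the right-hand side, C2, N1, N8, C7 and S9 make up a ring of five atoms, with the ester group still on C7 and both alkyl groups still on C2.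

Open questions, for later me: how long are the two new contacts at the saddle point? Does one run ahead of the other? Where does the saddle point sit between the two ends of the path? Which partner hands over charge? What does each partner pay to get into shape? How high is the climb, and where does the step end?

Geometry comes first. The reacting atoms form a ring of five atoms, with 2.45 Å for C7-S9 and 2.15 Å for N1-C2 at the transition state. For scale, the path finishes with a C7-S9 distance of 1.84 Å at the product end of the path and an N1-C2 distance of 1.48 Å.

Next, progress. By bond order is meant the Wiberg bond order in the IAO basis, by charge the IAO charge, at B3LYP-D3(BJ)/def2-SVP. The bond order of C7-S9 at the transition state, 0.34, and that of N1-C2, 0.35, are about the same. On average the two forming bonds stand at 35% of their change in bond order at the transition state, and the transition state is early. Along the path C7-S9 and N1-C2 change together, and along the path the bonds change in one stage. The bonds already present carry a bond order of 1.28 for C7-N8 at the transition state, a bond order of 1.47 for S9-C2 and a bond order of 2.27 for N8-N1.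

Which partner gives electrons? Two orbital gaps frame the question, and the gap from the HOMO of partner A to the LUMO of partner B at B3LYP-D3(BJ)/def2-SVP, 5.0 eV, is larger than the gap from the HOMO of partner B to the LUMO of partner A at B3LYP-D3(BJ)/def2-SVP, 3.8 eV. In the calculation, partner A has given up 0.10 e of charge at the transition state, and partner B has taken up 0.10 e of charge at the transition state.

Time for energies. Energies are given in electronic energy at ωB97M-V/def2-TZVP//B3LYP-D3(BJ)/def2-SVP in the gas phase, unless something else is named, and a barrier is counted from the separated molecules. How high is the climb? The calculation gives a barrier in electronic energy above the separated molecules at ωB97M-V/def2-TZVP//B3LYP-D3(BJ)/def2-SVP in the gas phase that comes to 10.0 kcal/mol.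

What about the price of bending each partner into shape? Here, the electronic distortion energy of partner B at B3LYP-D3(BJ)/def2-SVP in the gas phase, 6.4 kcal/mol, is smaller than that of partner A, 19.1 kcal/mol. The 19.1 kcal/mol of electronic energy to distort partner A, the 6.4 kcal/mol of electronic energy to distort partner B and the electronic interaction energy of -20.5 kcal/mol between them add up to the barrier of 5.0 kcal/mol in electronic energy above the separated molecules at B3LYP-D3(BJ)/def2-SVP in the gas phase.

Where does the step end? The path closes with a reaction energy of -27.9 kcal/mol in electronic energy between the separate, relaxed molecules of the two sides at ωB97M-V/def2-TZVP//B3LYP-D3(BJ)/def2-SVP in the gas phase.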